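The reactant has a five-membered carbon ring. Two neighbouring ring atoms carry the groups that react: `C1N(Cc2ccc(cc2)-n2cccn2)c2ccccc2O[C@H]1C(=O)N[C@H:3]1CCC[C@@H:2]1[O:7][C:9](=[O:5])C>>[C:9](=[O:7])(C)[OH:5].c1cc(ccc1-n1cccn1)CN1c2ccccc2O[C@@H](C(N[C:3]2=[CH:2]CCC2)=O)C1`. On the left, C2 bears an acetate through O7, with C9 as the carbonyl carbon of that group and O5 as its carbonyl oxygen. C3 bears H3 and the amide nitrogen. The rest of the molecule hangs on the amide carbonyl. Read left to right, the step is a loss of acetic acid from an acetate.

Which bonds have to change? O5-H3 forms, while O7-C2 and C3-H3 break. C2-C3 becomes double, C9-O7 turns into a double bond and C9-O5 turns into a single bond. On the right stand acetic acid and a ring with its C2-C3 double bond and the amide nitrogen on C3.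

What should this cost, and what shape should the saddle point have? The forecaster pictured a cyclic arrangement in which O5 swings round to take H3. It reasoned that nothing would catalyse the step in the gas phase. The forecaster thought that the carbon-oxygen bond should stretch well ahead of hydrogen transfer. It expected C2 to take on cationic character and the proton to be only partly transferred. The forecaster judged that C2 as a secondary centre should stabilise this charge and lower the barrier. It expected the effects of the amide nitrogen on C3 to nearly cancel, with a small net lowering. The forecaster reasoned that the entropy change should be small, so that the free energy barrier should stay close to the enthalpy barrier.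

How far apart do the reacting atoms stand? The reactant has O7-C2 measuring 1.44 Å at the path's start and a C3-H3 distance of 1.09 Å at the start of the path. The calculation then finds O5-H3 of length 1.27 Å and O7-C2 at 1.97 Å and C3-H3 at 1.33 Å at the transition state. The guess of 2.15 Å for O7-C2 ended up 0.18 Å too long. On the hydrogen side, the forecast of 1.30 Å for C3-H3 lay 0.03 Å too short. The acid formed has O5-H3 of length 0.97 Å at the path's end.

GFN2-xTB supplied the bond orders, of Wiberg's kind. The forming and breaking bonds carry a bond order of 0.39 for O5-H3 at the saddle, a bond order of 0.36 for O7-C2 and a bond order of 0.43 for C3-H3. In the acetate and across the ring, the calculation yields a bond order of 1.40 for C9-O5, a bond order of 1.46 for C9-O7 and a bond order of 1.32 for C2-C3.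

How high does the barrier lie? Behind both geometries and energies stands OrbMol v2, a neural network potential. The potential was built to copy ωB97M-V with def2-TZVPD. A small network taught on like steps at the potential's target DFT level adjusted the electronic energies and left the geometries unchanged. The zero is the reactant-side minimum, with gas-phase free energy (298 K and 1 atm, low modes after Grimme). This step has a barrier of 41.3 kcal/mol. The blind guess of 43.0 kcal/mol for the barrier came out 1.7 kcal/mol too high. One initial conformer lies behind the barrier.

Where does the step finish? For the whole step, the calculation yields a reaction energy that comes to 1.3 kcal/mol from start to end of the path, the products lying together as one complex. The correction enters the electronic energy only, and the thermal terms are the potential's own.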